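Two bonds have to be made in `CC=[C:1]=[O:2].CO[CH:4]=[C:7]=O>>C/C=[C:1]1\[O:2][C:7](=O)[C@H:4]1OC`: C4-C1 and C7-O2. In the same step C4-C7 drops to a single bond, and C1-O2 drops to a single bond. C4 carries the methoxy group and one hydrogen on both sides of the arrow. C1 keeps its double bond to the carbon that bears the methyl group, and that double bond ends up outside the ring. C7 holds on to its own oxygen as a carbonyl group, while O2 becomes the ring oxygen between C1 and C7. The product thus carries a four-membered ring of three carbons and one oxygen. The step drawn here, read from left to right, is a [2+2] cycloaddition of two ketenes to a 4-alkylidene beta-lactone (the diketene type).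

The saddle point of this step and the minima on both sides were optimised at B3LYP-D3(BJ)/def2-SVP, and every other level here is a single point on those geometries. How high is the barrier at the geometry's own level? What does each of the other levels do to that barrier, and what reaction energy belongs to each? What follows is electronic energy at B3LYP-D3(BJ)/def2-SVP in the gas phase wherever nothing else is named, with each barrier counted from the separated molecules.

The shifts come ahead of the barriers themselves, level by level. For the first pair, which shares one basis set, set against B3LYP-D3(BJ)/def2-SVP, B3LYP/6-31G(d)//B3LYP-D3(BJ)/def2-SVP raises the barrier, counted from the separated molecules, by 3.6 kcal/mol, both in electronic energy in the gas phase. For its second member, set against B3LYP-D3(BJ)/def2-SVP, B3LYP-D3(BJ)/6-31G(d)//B3LYP-D3(BJ)/def2-SVP lowers the barrier, counted from the separated molecules, by 1.8 kcal/mol, both in electronic energy in the gas phase. The next pair shares one name; with the basis set of the geometry's own level, set against B3LYP-D3(BJ)/def2-SVP, ωB97X-D/def2-SVP//B3LYP-D3(BJ)/def2-SVP raises the barrier, counted from the separated molecules, by 2.8 kcal/mol, both in electronic energy in the gas phase. With the other basis set, set against B3LYP-D3(BJ)/def2-SVP, ωB97X-D/6-311+G(d,p)//B3LYP-D3(BJ)/def2-SVP raises the barrier, counted from the separated molecules, by 3.7 kcal/mol, both in electronic energy in the gas phase. For the remaining level, set against B3LYP-D3(BJ)/def2-SVP, M06-2X/6-311+G(d,p)//B3LYP-D3(BJ)/def2-SVP raises the barrier, counted from the separated molecules, by 2.9 kcal/mol, both in electronic energy in the gas phase.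

What, then, are the barriers themselves, in that order? The reference for all these shifts is a 12.1 kcal/mol barrier in electronic energy above the separated molecules at B3LYP-D3(BJ)/def2-SVP in the gas phase. The first pair opens with a 15.8 kcal/mol barrier in electronic energy above the separated molecules at B3LYP/6-31G(d)//B3LYP-D3(BJ)/def2-SVP in the gas phase. Its second member gives a 10.3 kcal/mol barrier in electronic energy above the separated molecules at B3LYP-D3(BJ)/6-31G(d)//B3LYP-D3(BJ)/def2-SVP in the gas phase. The next pair opens with a 14.9 kcal/mol barrier in electronic energy above the separated molecules at ωB97X-D/def2-SVP//B3LYP-D3(BJ)/def2-SVP in the gas phase. Beside it stands a 15.8 kcal/mol barrier in electronic energy above the separated molecules at ωB97X-D/6-311+G(d,p)//B3LYP-D3(BJ)/def2-SVP in the gas phase. The remaining level yields a 15.0 kcal/mol barrier in electronic energy above the separated molecules at M06-2X/6-311+G(d,p)//B3LYP-D3(BJ)/def2-SVP in the gas phase.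

Now the reaction energies, in the same order. The reference here is a reaction energy in electronic energy between the separate, relaxed molecules of the two sides at B3LYP-D3(BJ)/def2-SVP in the gas phase that comes to -39.4 kcal/mol. The first pair opens with a reaction energy in electronic energy between the separate, relaxed molecules of the two sides at B3LYP/6-31G(d)//B3LYP-D3(BJ)/def2-SVP in the gas phase that comes to -36.5 kcal/mol. Its second member gives a reaction energy in electronic energy between the separate, relaxed molecules of the two sides at B3LYP-D3(BJ)/6-31G(d)//B3LYP-D3(BJ)/def2-SVP in the gas phase that comes to -41.2 kcal/mol. The next pair opens with a reaction energy in electronic energy between the separate, relaxed molecules of the two sides at ωB97X-D/def2-SVP//B3LYP-D3(BJ)/def2-SVP in the gas phase that comes to -44.4 kcal/mol. Beside it stands a reaction energy in electronic energy between the separate, relaxed molecules of the two sides at ωB97X-D/6-311+G(d,p)//B3LYP-D3(BJ)/def2-SVP in the gas phase that comes to -38.6 kcal/mol. The remaining level yields a reaction energy in electronic energy between the separate, relaxed molecules of the two sides at M06-2X/6-311+G(d,p)//B3LYP-D3(BJ)/def2-SVP in the gas phase that comes to -38.2 kcal/mol.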